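`CN(C)C(=O)[CH2:2][C:5](C)(C)[N+:1](=[O:6])[O-:7]`

Notes to self on this one. Three bonds have to change as drawn: H2-O7 forms, H2-C2 breaks, C5-N1 breaks. The reaction as drawn: `CN(C)C(=O)[CH2:2][C:5](C)(C)[N+:1](=[O:6])[O-:7]>>CN(C)C(=O)[CH:2]=[C:5](C)C.[N:1](=[O:6])[OH:7]`. As drawn, from left to right, this step is a five-centre loss of nitrous acid from a nitroalkane.

Read the reactant from the left. A dimethylamide group comes in through its carbonyl carbon, which is bonded to C2. C2 is a methylene carbon and carries H2. C2 is also bonded to C5, a carbon with two methyl groups and the nitro group, attached through N1. N1 carries O6 and O7, drawn with a formal positive charge on N1 and a formal negative charge on O7. The five centres are H2, C2, C5, N1 and O7, with H2 passing from C2 to O7.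

On the right, C2-C5 rises to a double bond, the dimethylamide group stays on C2 and the two methyl groups stay on C5. N1, O6, O7 and H2 leave as a separate molecule, with the former H2 now bonded to O7 and the formal charges gone.

Three things to pin down along the path: its height, the place of the transition state, and the order of the bond changes.

For these notes, the level is B3LYP-D3(BJ)/def2-SVP in the gas phase, the energies are given in electronic energy and a barrier is counted from the minimum at the reactant end of the path, unless something else is named. Also, the bond orders are of Wiberg's kind, in the IAO basis.

Take H2 between C2 and O7 along the path, and C5 with N1. 52% of the way along the stretch of the path in which the bonds change, the electronic energy at B3LYP-D3(BJ)/def2-SVP in the gas phase lies 29.9 kcal/mol above the minimum at the reactant end of the path; H2-O7 measures 1.67 Å (bond order 0.11), H2-C2 measures 1.12 Å (0.78), C5-N1 measures 2.10 Å (0.45).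

How high does the climb go? The calculation finds a 39.9 kcal/mol barrier above the minimum at the reactant end of the path, in electronic energy at B3LYP-D3(BJ)/def2-SVP in the gas phase. Beside it stands a 43.2 kcal/mol barrier above the minimum at the reactant end of the path, in electronic energy at ωB97M-V/def2-TZVP//B3LYP-D3(BJ)/def2-SVP in the gas phase.

Where does the transition state lie? The transition state lies at 74% of the stretch of the path in which the bonds change.

And how does the transition state rate by the bonds themselves? Early or late is judged here by the bond orders: on average the three forming and breaking bonds have come 62% of their way at the transition state (early under 40%, late over 60%), which makes it late; the place on the way, in per cent of the stretch, is a second measure.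

Do H2-C2 and H2-O7 change one after the other, or together? Along the path H2-C2 and H2-O7 change together.

And where does C5-N1 stand? C5-N1 has made half of its change by 58% of the stretch of the path in which the bonds change.

For the next look, keep to H2, O7, C5 and N1. 100% of the way along the stretch of the path in which the bonds change, the electronic energy at B3LYP-D3(BJ)/def2-SVP in the gas phase lies 29.4 kcal/mol above the minimum at the reactant end of the path; H2-O7 measures 0.99 Å (bond order 0.75), H2-C2 measures 1.87 Å (0.08), C5-N1 measures 2.37 Å (0.06).

The path goes on beyond the point at 100% of that stretch: the energy there is still 12.3 kcal/mol above the minimum at the product end of the path. The calculation gives a 17.1 kcal/mol reaction energy between the minima at the two ends of the path, in electronic energy at B3LYP-D3(BJ)/def2-SVP in the gas phase.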